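The groups at the reacting atoms can be read from the drawing `CC[N+:4](=[CH2:7])[O-:2].C[C:8]#[C:5]CC#N>>CC[N:4]1[CH2:7][C:8](C)=[C:5](CC#N)[O:2]1`: in the nitrone, C7 is a methylene end with two hydrogens, N4 carries an ethyl group, and O2 is bonded to N4 alone; in the alkyne, C8 carries a methyl group and C5 a cyanomethyl group, a methylene that bears a cyano group. The step drawn here, read from left to right, is a 1,3-dipolar cycloaddition of a nitrone to an alkyne.

The nitrone is an open-chain molecule with C7 doubly bonded to N4, a formal positive charge on N4 and a formal negative charge on O2. The alkyne is an open chain with no formal charges, its triple bond lying between C8 and C5 and substituted at both ends. The product is one neutral molecule containing a five-membered ring that runs N4, C7, C8, C5, O2 and back to N4. Two bonds are new on the product side: C7-C8 forms between the methylene end and the methyl-bearing alkyne carbon, and O2-C5 forms between the oxygen and the alkyne carbon with the cyanomethyl group. No pair of atoms bonded on the reactant side stands unbonded on the product side. C7-N4 drops to a single bond, and C8-C5, a triple bond in the alkyne, is a double bond in the ring.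

One set of geometries, optimised at B3LYP-D3(BJ)/def2-SVP, serves both levels; electronic energies in the gas phase are used throughout; reaction energies are differences between the separate, relaxed molecules of the two sides. This step's reaction energy reads -43.2 kcal/mol at B3LYP/def2-SVP and -50.2 kcal/mol at B3LYP-D3(BJ)/def2-SVP: a shift of -7.0 kcal/mol. In this class, with 416 steps counted, the median shift is -6.9 kcal/mol and eight of ten fall between -8.7 kcal/mol and -5.4 kcal/mol; this step, one of those counted, lies inside that span. For a further step in this class, the estimate of the reaction energy at B3LYP-D3(BJ)/def2-SVP is the value at B3LYP/def2-SVP less 6.9 kcal/mol, with a margin of 1.8 kcal/mol, that span's farthest reach from its median; it is the shift's spread that the margin measures: how near either level comes to the true value is another matter. Applied to this step, the rule turns -43.2 kcal/mol into -50.1 kcal/mol (less 6.9 kcal/mol), against -50.2 kcal/mol at B3LYP-D3(BJ)/def2-SVP, 0.1 kcal/mol away, inside the margin.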